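What happens to the barrier of this hydrogen transfer from formamide to a ketone when the kind of calculation changes, and what carries over to a next step of its class?

Start with the groups on the reacting atoms as drawn: `CC(C)[C:2](C)=[O:5].O=[CH:8][NH2:6]>>CC(C)[CH:2](C)[OH:5].O=[C:8]=[NH:6]`. The steps classed with this one are steps that start from two molecules, taken from a public data set and computed anew; they share one pattern of bonds with it: a carbon-hydrogen bond forms, a hydrogen-oxygen bond forms, a carbon-hydrogen bond breaks, a hydrogen-nitrogen bond breaks, a carbon-nitrogen single bond becomes a double bond and a carbon-oxygen double bond becomes a single bond. Of a structure only the changing bonds, and which of them have an atom in common, decide on membership; 9 non-hydrogen atoms is the largest member's size.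

The first molecule is a ketone. Its carbonyl carbon C2 carries a methyl group and an isopropyl group, and its double bond runs to O5. The isopropyl group joins C2 through a branching carbon that bears two methyl groups. The second molecule is formamide. Its carbon C8 carries H8, a doubly bonded oxygen and N6, and N6 carries H6 and one further hydrogen. Both named hydrogens pass from formamide to the ketone. H8 passes from carbon to carbon: C8-H8 breaks and C2-H8 forms. H6 passes from nitrogen to oxygen: N6-H6 breaks and O5-H6 forms. C2-O5 drops to a single bond, and N6-C8 rises to a double bond. At the saddle point the reacting atoms form a ring of six atoms. In the products, C2 bears the former H8 and O5 bears the former H6 in a secondary alcohol, and C8 has double bonds to N6 and to its oxygen in isocyanic acid.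

Both barriers are electronic energies in the gas phase, counted from the separated molecules, on geometries from B3LYP-D3(BJ)/def2-SVP. 31.2 kcal/mol at B3LYP-D3(BJ)/def2-SVP, 40.2 kcal/mol at ωB97M-V/def2-TZVP: this step's barrier moves by +9.0 kcal/mol between the two. For that change the class's median is +9.7 kcal/mol over 47 steps computed alike; eight of ten lie between +8.6 kcal/mol and +10.5 kcal/mol; this step lies inside that span. What carries over to a next step computed alike is the barrier at B3LYP-D3(BJ)/def2-SVP plus the class's median, with an allowance of 1.1 kcal/mol, as an estimate of the barrier at ωB97M-V/def2-TZVP: the sum lay that near in eight of ten or more of the steps counted. If nothing is added, this step's barrier at B3LYP-D3(BJ)/def2-SVP is 9.0 kcal/mol off the one at ωB97M-V/def2-TZVP; with the median added the sum reads 40.9 kcal/mol and misses by 0.7 kcal/mol: within the allowance. This step is one of the 47 steps counted.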